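Take a look at `COC(=O)C[C:3]1=[C:7](C)[CH2:2][S@:6](=O)[O:8][CH2:5]1` and start with what is drawn. You have six ring atoms: C3, C7, C2, S6, O8 and C5. C3 and C7 share the double bond. C7 carries a methyl group, and C3 carries a side chain, a methylene that leads to a methyl ester. C2 and C5 are ring methylene groups. C2 sits between C7 and the sulfur S6, and C5 sits between C3 and the ring oxygen O8. S6 also bears a second oxygen outside the ring.

What happens to this ring? Here is the reaction as drawn: `COC(=O)C[C:3]1=[C:7](C)[CH2:2][S@:6](=O)[O:8][CH2:5]1>>COC(=O)C[C:3]([C:7](C)=[CH2:2])=[CH2:5].O=[S:6]=[O:8]`. Sulfur dioxide leaves and a diene stays behind. Which bonds have to change? C2-S6 breaks and C5-O8 breaks. Reading on through the drawing, C3-C7 drops to a single bond. C2-C7 rises to a double bond, C3-C5 rises to a double bond, and O8-S6 rises to a double bond.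

So where is the fork? The bonds are the same on both paths. What tells them apart is the name: one path is exo, the other endo. On each, the reacting atoms form a ring of six atoms at the transition state.

What would you expect from the structures alone? The forecaster reasoned that the methyl group on C7 and the side chain on C3 would stay remote from the sulfur. It thought that these two groups would influence both orientations almost equally. The forecaster judged that the distinction would rest on the oxygen outside the ring. In the endo arrangement that oxygen would lie above the developing diene and would keep a compact, cyclic electron flow. In the exo arrangement it would gain nothing from the diene, and the sulfur lone pair should suffer mild repulsion from the ring oxygen lone pairs. The forecaster expected that the endo transition state would lie below the exo one by a gap it could name.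

Before any energy, you need the convention: unless the sentence names something else, read every energy as electronic energy at ωB97M-V/def2-TZVP on geometries from B3LYP-D3(BJ)/def2-SVP in the gas phase and every barrier as measured from the reactant at its lowest located minimum. On the order of the two barriers, the blind forecast that the endo path would have the lower barrier holds: the barrier in electronic energy above the reactant at its lowest located minimum at ωB97M-V/def2-TZVP//B3LYP-D3(BJ)/def2-SVP in the gas phase on the exo path, 25.8 kcal/mol, is higher than that on the endo path, 22.5 kcal/mol. The blind forecast of 1.5 kcal/mol for the gap by which the endo path would lie below the other, both barriers taken in electronic energy above the reactant at its lowest located minimum at ωB97M-V/def2-TZVP//B3LYP-D3(BJ)/def2-SVP in the gas phase, came out 1.8 kcal/mol too small, which counts as a hit.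

Now the fork itself: the barrier in electronic energy above the reactant at its lowest located minimum at ωB97M-V/def2-TZVP//B3LYP-D3(BJ)/def2-SVP in the gas phase of the endo path lies 3.3 kcal/mol below that of the exo path, and the endo path is favoured over the exo path, of the paths computed.

What do the two transition states look like? The bond orders are of Wiberg's kind, in the IAO basis and the charges are IAO charges, at B3LYP-D3(BJ)/def2-SVP. Along the path, the transition state is central in both paths. As for the two breaking bonds and the atoms around them, the two paths are about the same in the share of its change in bond order that C2-S6 has made, the share of its change in bond order that C5-O8 has made, the charge on C2, the charge on C5 and the charge on O8, all at the transition state. Which atom is left to read? The calculation shows S6 with a charge of 1.25 e at the exo transition state, and beside it S6 with a charge of 1.27 e at the endo transition state.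

And the end of the path, where `C=C(C)C(=C)CC(=O)OC` and `O=S=O` lie apart? The reaction energy in electronic energy between the separate, relaxed molecules of the two sides at ωB97M-V/def2-TZVP//B3LYP-D3(BJ)/def2-SVP in the gas phase on the exo path, 10.0 kcal/mol, and that on the endo path, 10.0 kcal/mol, are about the same.

Set the two paths side by side once more, and the barrier in electronic energy above the reactant at its lowest located minimum at B3LYP-D3(BJ)/def2-SVP in the gas phase on the exo path, 19.7 kcal/mol, is higher than that on the endo path, 16.9 kcal/mol.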